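`O=[C:9]=[CH:6]/[CH:4]=[C:5](/c1ccccc1)[CH:7]=[CH2:1]`

Start at the two ends of the chain in the reactant. C9 is the ketene carbon: it carries the oxygen by a double bond and is double-bonded to C6, which bears one hydrogen. At the other end, C1 is a methylene carbon, double-bonded to C7, and C7 bears one hydrogen. The phenyl group stands on C5, the carbon between C4 and C7, two bonds away from C1. No substituent sits on C9 or C1 themselves. The reaction as drawn is `O=[C:9]=[CH:6]/[CH:4]=[C:5](/c1ccccc1)[CH:7]=[CH2:1]>>O=[C:9]1[CH2:1][CH:7]=[C:5](c2ccccc2)[CH:4]=[CH:6]1`. As drawn, from left to right, this step is a six-electron ring closure of a dienylketene to a cyclohexa-2,4-dienone. The new bond is C9-C1, which forms between the ketene carbon and the methylene carbon. C9-C6 drops to a single bond, C4-C5 drops to a single bond, and C7-C1 drops to a single bond. C6-C4 rises to a double bond, and C5-C7 rises to a double bond. The product has a new six-membered ring: C9 is now a ring ketone carbon bonded to C1 and C6, and C1 is a ring methylene bonded to C9 and C7. Counted from the minimum at the reactant end of the path: electronic energies, gas phase, geometries from B3LYP-D3(BJ)/def2-SVP throughout. This step's barrier is 6.7 kcal/mol at B3LYP-D3(BJ)/def2-SVP and 7.7 kcal/mol at B3LYP-D3(BJ)/def2-TZVP: it moves by +1.0 kcal/mol. That move has a median of +1.0 kcal/mol in its class (62 steps computed alike) and runs from +0.8 kcal/mol to +1.2 kcal/mol in eight of ten: this step lies inside that span. Take the barrier at B3LYP-D3(BJ)/def2-SVP of a next step computed alike and add the median of its class; the barrier at B3LYP-D3(BJ)/def2-TZVP should lie within 0.2 kcal/mol of that: of the steps counted, eight of ten or more bear that out. If nothing is added, this step's barrier at B3LYP-D3(BJ)/def2-SVP is 1.0 kcal/mol off the one at B3LYP-D3(BJ)/def2-TZVP; adding the median gives 7.7 kcal/mol and leaves 0.0 kcal/mol: within the allowance. This step is one of the 62 steps counted.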